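I start where the forecaster started. The forecaster thought of a ring-closing addition in one step. It reasoned that the five-membered ring would supply four carbons and that the conjugated double bond of the ketone would supply two.

Let me fix the drawing before going on. The reaction is `Br[c:9]1o[cH:4][cH:3][cH:8]1.C=CC(=O)[CH:6]=[CH2:2]>>C=CC(=O)[C@@H:6]1[C@H:4]2O[C@:9](Br)([CH:8]=[CH:3]2)[CH2:2]1`. Partner A is `Br[c:9]1[cH:8][cH:3][cH:4]o1`, which bears C3, C4, C8 and C9, and partner B is `C=CC(=O)[CH:6]=[CH2:2]`, which bears C2 and C6. The bromine stands on C9. The ring oxygen joins C9 and C4. The carbonyl carbon is attached to C6, and C2 is the methylene end. Two new bonds are needed. C9-C2 forms. C4-C6 forms. The reacting atoms make a ring of six atoms at the transition state, and the path asked for is endo, with the enone s-cis.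

Now the forecaster's reasoning on the lengths. The forecaster reasoned that the carbonyl group would pull electron density away from the double bond, so that the five-membered ring should be the giving side. It thought that the methylene end should carry the largest weight in the accepting orbital. The bond from that end was therefore expected to be the shorter of the two new bonds. The carbon next to the carbonyl group was expected to trail. The forecaster thought that the bromine might push back against this preference, but it expected the electronic preference to stay in charge.

On the barrier, the forecaster reasoned that the five-membered ring should be a reluctant partner, since its cyclic stabilisation would have to be given up. It thought that the halogen would do nothing to help. It expected the ketone and the endo contact to compensate in part.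

On the position, the forecaster expected only a small release of energy. It pictured uneven bond formation. It concluded that the saddle point should lie midway along the path.

That is the forecast. Now I go through the calculation, one item at a time.

I take the geometry to begin with. The optimised saddle point has a single imaginary frequency of 460i cm-1. I look at the bond to the bromine-bearing carbon, and the structure shows C9-C2 at 1.91 Å at the transition state. On that distance, the forecast of 2.12 Å for C9-C2 came out 0.21 Å too long. Next I turn to the other new bond, where I read C4-C6 at 2.50 Å. The forecast of 2.40 Å for C4-C6 came out 0.10 Å too short, which counts as a hit.

How are the two bonds represented in the imaginary mode? I commit to one figure: of the stretching of the two forming bonds in the imaginary mode, C9-C2 makes up 82%.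

How far have the bonds come? I need a convention here: bond orders are Wiberg bond orders in the IAO basis and charges are IAO charges, at B3LYP-D3(BJ)/def2-SVP. With that settled, C9-C2 has made 57% of its change in bond order at the transition state, and C4-C6 has made 26% of its change in bond order. For the pair, the two forming bonds have made 41% of their change in bond order on average. As to where the saddle point lies, the blind forecast that the transition state would be central holds: the transition state is central.

Charge is the next item. Between the two molecules, partner A has given up 0.17 e of charge at the transition state. The frontier orbitals give the two possible pairings: the gap from the HOMO of partner B to the LUMO of partner A at B3LYP-D3(BJ)/def2-SVP, 6.9 eV, is larger than the gap from the HOMO of partner A to the LUMO of partner B at B3LYP-D3(BJ)/def2-SVP, 4.0 eV.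

Now energies. I state the convention once: energies are given in electronic energy with zero-point energy at ωB97M-V/def2-TZVP//B3LYP-D3(BJ)/def2-SVP in the gas phase, unless something else is named, and a barrier is counted from the separated molecules. I want to know what the climb is made of. The decomposition is this: the 19.5 kcal/mol of electronic energy to distort partner A, the 11.4 kcal/mol of electronic energy to distort partner B and the electronic interaction energy of -19.6 kcal/mol between them add up to the barrier of 11.3 kcal/mol in electronic energy above the separated molecules at B3LYP-D3(BJ)/def2-SVP in the gas phase. Across the whole step the calculation gives a reaction energy of -14.3 kcal/mol in electronic energy with zero-point energy between the separate, relaxed molecules of the two sides at ωB97M-V/def2-TZVP//B3LYP-D3(BJ)/def2-SVP in the gas phase. The number I have been working toward comes now, and the computed profile has a barrier in electronic energy with zero-point energy above the separated molecules at ωB97M-V/def2-TZVP//B3LYP-D3(BJ)/def2-SVP in the gas phase that comes to 16.7 kcal/mol. For the height of the climb, the blind forecast of 19.5 kcal/mol for the barrier in electronic energy with zero-point energy above the separated molecules at ωB97M-V/def2-TZVP//B3LYP-D3(BJ)/def2-SVP in the gas phase came out 2.8 kcal/mol too high.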